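`C[C:5]1=[CH:8][CH2:7][CH2:6][CH:12]=[C:3]1c1ccco1.Cl[C:1]#[CH:2]`

As drawn, the methylene carbons C7 and C6 stand side by side in a six-membered ring, with the ring carbons C8 and C12 as their other neighbours, and a chlorine atom sits on the alkyne carbon C1: `C[C:5]1=[CH:8][CH2:7][CH2:6][CH:12]=[C:3]1c1ccco1.Cl[C:1]#[CH:2]>>C[c:5]1[cH:8][cH:7][cH:6][cH:12][c:3]1-c1ccco1.Cl[CH:1]=[CH2:2]`. The step drawn here, read from left to right, is a transfer of two hydrogens from a cyclohexadiene to an alkyne, drawn as one step. The cyclohexadiene `C[C:5]1=[CH:8][CH2:7][CH2:6][CH:12]=[C:3]1c1ccco1` carries a methyl group on C5 and, on the adjacent ring carbon C3, a furan ring attached through the carbon next to its oxygen. C8 is bonded to C5, and C12 is bonded to C3. Its partner `[CH:2]#[C:1]Cl` is an alkyne with chlorine on C1 and one hydrogen on C2. On the product side stand `C[c:5]1[cH:8][cH:7][cH:6][cH:12][c:3]1-c1ccco1`, a benzene ring with the methyl group and the furan ring on adjacent carbons, and `[CH2:2]=[CH:1]Cl`, chloroethene. H6 passes from C6 to C1: C6-H6 breaks and H6-C1 forms. H7 passes from C7 to C2: C7-H7 breaks and H7-C2 forms. C7 and C6 each carry two hydrogens in the diene and one in the benzene ring. C7-C6 gains double-bond character. C7-C8 gains double-bond character as well, and C6-C12 and C3-C5 gain it too. The double bonds C5-C8 and C12-C3 of the diene become ring bonds of the benzene ring. The triple bond between C1 and C2 becomes the double bond of chloroethene, where C1 bears chlorine and the former H6, and C2 bears the former H7 and the hydrogen it had in the alkyne. The two levels differ in how the energy is computed, not in the structures: the geometries are those of B3LYP-D3(BJ)/def2-SVP; electronic energies in the gas phase are used throughout; reaction energies are differences between the separate, relaxed molecules of the two sides. From M06-2X/def2-TZVP to ωB97M-V/def2-TZVP this step's reaction energy goes from -56.6 kcal/mol to -56.7 kcal/mol, a shift of -0.1 kcal/mol. Within the class, over 46 counted steps, the median shift is -0.8 kcal/mol, with eight of ten between -1.2 kcal/mol and -0.2 kcal/mol; this step, one of those counted, lies over that span. For a further step of this class, its reaction energy at M06-2X/def2-TZVP less 0.8 kcal/mol stands for the one at ωB97M-V/def2-TZVP, usually to within 0.6 kcal/mol, that span's farthest reach from its median; the margin is on the shift between the two levels alone, not on how accurate either level is; in this class the margin exceeds half of the median shift (0.6 kcal/mol against 0.8 kcal/mol): eight of ten counted steps shift the same way, by anything from -1.2 kcal/mol to -0.2 kcal/mol, so the rule gives the direction rather than the size. This step by the rule: -56.6 kcal/mol less 0.8 kcal/mol comes to -57.4 kcal/mol, against -56.7 kcal/mol at ωB97M-V/def2-TZVP; the difference, 0.7 kcal/mol, is outside the margin; taken over unchanged, the value at M06-2X/def2-TZVP would lie 0.1 kcal/mol from the one at ωB97M-V/def2-TZVP: closer than the rule's estimate.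

How often such an estimate holds was counted on some computed cases of the class; for further cases it may hold less often.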